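How can one saddle point carry several barriers, and which number do I call the barrier?

Let us begin with the structures as drawn: `F[C:9]F.COC(=O)c1ccc([C:2]#[C:5]C(F)(F)F)cc1>>COC(=O)c1ccc([C:2]2=[C:5](C(F)(F)F)[C:9]2(F)F)cc1`. C2 carries the benzene ring, and the ester group stands para to it on that ring. C5 carries the trifluoromethyl group. C9 bears two fluorine atoms and no other substituent. Between C2 and C5 the left side draws a triple bond and the right side a double bond. Two bonds form, C9-C2 and C9-C5. The product holds a three-membered ring with a carbon-carbon double bond inside it.

The step drawn here, read from left to right, is an addition of a singlet carbene to an alkyne (a cyclopropene forms).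

Now your question splits into smaller ones. How high is the climb to the saddle point? Does that number move when we change the kind of energy? Does it move when we change the level of theory, or when a solvent continuum enters?

We need a convention first: barriers are counted from the complex of the two partners; unless something else is named they are given in electronic energy, in the gas phase, at ωB97M-V/def2-TZVP//B3LYP-D3(BJ)/def2-SVP. On that footing, the calculation finds a barrier in electronic energy above the complex of the two partners at ωB97M-V/def2-TZVP//B3LYP-D3(BJ)/def2-SVP in the gas phase that comes to 7.8 kcal/mol. One kind of energy on, the saddle point has a barrier in electronic energy with zero-point energy above the complex of the two partners at ωB97M-V/def2-TZVP//B3LYP-D3(BJ)/def2-SVP in the gas phase that comes to 7.9 kcal/mol. Next in line comes a barrier in enthalpy above the complex of the two partners at ωB97M-V/def2-TZVP//B3LYP-D3(BJ)/def2-SVP in the gas phase that comes to 7.0 kcal/mol. The step after that brings a barrier in free energy (harmonic, 1 atm) above the complex of the two partners at ωB97M-V/def2-TZVP//B3LYP-D3(BJ)/def2-SVP in the gas phase that comes to 10.4 kcal/mol.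

The treatment of low modes after Grimme gives each vibration an entropy between that of a harmonic oscillator and that of a free rotor, closer to the rotor the softer the vibration, while zero-point energy and enthalpy stay harmonic. With that treatment, the step has a barrier in free energy (low modes after Grimme, 1 atm) above the complex of the two partners at ωB97M-V/def2-TZVP//B3LYP-D3(BJ)/def2-SVP in the gas phase that comes to 9.4 kcal/mol. For the other standard state, the harmonic treatment yields a barrier in free energy (harmonic, 1 M) above the complex of the two partners at ωB97M-V/def2-TZVP//B3LYP-D3(BJ)/def2-SVP in the gas phase that comes to 10.4 kcal/mol, and the treatment after Grimme yields a barrier in free energy (low modes after Grimme, 1 M) above the complex of the two partners at ωB97M-V/def2-TZVP//B3LYP-D3(BJ)/def2-SVP in the gas phase that comes to 9.4 kcal/mol.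

Now keep the same geometries and vary the level. Side by side, the barrier in electronic energy above the complex of the two partners in the gas phase, always with the saddle point and the minima on both sides as optimised at B3LYP-D3(BJ)/def2-SVP, comes to 3.9 kcal/mol at B3LYP-D3(BJ)/def2-SVP, 5.8 kcal/mol at M06-2X/6-31G(d), 2.8 kcal/mol at PBE0-D3(BJ)/def2-SVP, 7.0 kcal/mol at ωB97X-D/def2-SVP and 7.8 kcal/mol at ωB97M-V/def2-TZVP. Each level can also be read against the one that supplied the geometries. First, in electronic energy in the gas phase, the change from B3LYP-D3(BJ)/def2-SVP to M06-2X/6-31G(d)//B3LYP-D3(BJ)/def2-SVP raises the barrier, counted from the complex of the two partners, by 1.9 kcal/mol. Next, in electronic energy in the gas phase, the change from B3LYP-D3(BJ)/def2-SVP to PBE0-D3(BJ)/def2-SVP//B3LYP-D3(BJ)/def2-SVP lowers the barrier, counted from the complex of the two partners, by 1.1 kcal/mol. Then, in electronic energy in the gas phase, the change from B3LYP-D3(BJ)/def2-SVP to ωB97X-D/def2-SVP//B3LYP-D3(BJ)/def2-SVP raises the barrier, counted from the complex of the two partners, by 3.1 kcal/mol.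

Last comes the medium. Going from the gas phase to a conductor-like polarizable continuum model of acetonitrile at B3LYP-D3(BJ)/def2-SVP, in electronic energy, moves the barrier, counted from the complex of the two partners, by 0.3 kcal/mol, which counts as about the same, and going from the gas phase to the SMD (solvation model based on density) continuum model of acetonitrile at B3LYP-D3(BJ)/def2-SVP, in electronic energy, moves the barrier, counted from the complex of the two partners, by 0.1 kcal/mol, which counts as about the same. For the second solvent, going from the gas phase to a conductor-like polarizable continuum model of toluene at B3LYP-D3(BJ)/def2-SVP, in electronic energy, moves the barrier, counted from the complex of the two partners, by 0.2 kcal/mol, which counts as about the same, and going from the gas phase to the SMD (solvation model based on density) continuum model of toluene at B3LYP-D3(BJ)/def2-SVP, in electronic energy, moves the barrier, counted from the complex of the two partners, by 0.4 kcal/mol, which counts as about the same.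

Where does the step lead? The step has a reaction energy in electronic energy between the minima at the two ends of the path at B3LYP-D3(BJ)/def2-SVP in the gas phase that comes to -54.1 kcal/mol. It also has a reaction energy in electronic energy between the minima at the two ends of the path at ωB97M-V/def2-TZVP//B3LYP-D3(BJ)/def2-SVP in the gas phase that comes to -49.5 kcal/mol.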